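The bonds to make and break can be read straight off `CN1[CH2:1][CH:7]=[C:3](c2cccnc2)[CH2:6]1>>Cn1[cH:1][cH:7][c:3](-c2cccnc2)[cH:6]1.[H][H]`: H1-H6 forms, while H1-C1 and C6-H6 break. Inside the ring, C1-C7 rises to a double bond, C3-C6 rises to a double bond, and C7-C3 drops to a single bond. The ring has five atoms: the nitrogen, C1, C7, C3 and C6. C1 and C6 are the two carbons bonded to that nitrogen; each gives up one hydrogen, and those two hydrogens leave as one molecule. The methyl group on the nitrogen and the pyridine ring on C3 keep their bonds to the ring. The step drawn here, read from left to right, is a loss of dihydrogen from a five-membered ring (a 1,4-elimination across the ring).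

A synthetic chemist wants a price tag for a step like this. What does it cost to bring H1 and H6 together, and how far does that price differ from one level of theory to another? What separates the two sides in energy? The saddle point and the minima on both sides were optimised at B3LYP-D3(BJ)/def2-SVP in the gas phase, and every other level here is a single point on those geometries.

Barriers are counted from the reactant at its lowest located minimum; unless something else is named they are given in electronic energy, in the gas phase, at B3LYP-D3(BJ)/def2-SVP. The calculation gives this step a barrier of 45.8 kcal/mol in electronic energy above the reactant at its lowest located minimum at B3LYP-D3(BJ)/def2-SVP in the gas phase. Between the two sides it finds a 4.3 kcal/mol reaction energy in electronic energy between the separate, relaxed molecules of the two sides at B3LYP-D3(BJ)/def2-SVP in the gas phase.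

What remains once the dispersion term is taken off, on the same basis set? The step then carries a barrier of 47.2 kcal/mol in electronic energy above the reactant at its lowest located minimum at B3LYP/def2-SVP//B3LYP-D3(BJ)/def2-SVP in the gas phase. With it comes a 2.4 kcal/mol reaction energy in electronic energy between the separate, relaxed molecules of the two sides at B3LYP/def2-SVP//B3LYP-D3(BJ)/def2-SVP in the gas phase. For the dispersion term on its own, at B3LYP-D3(BJ)/def2-SVP, in electronic energy, the D3(BJ) dispersion term lowers the barrier, counted from the reactant at its lowest located minimum, by 1.5 kcal/mol.

Staying on that basis set, one level is still to try. The step comes out with a barrier of 44.8 kcal/mol in electronic energy above the reactant at its lowest located minimum at PBE0-D3(BJ)/def2-SVP//B3LYP-D3(BJ)/def2-SVP in the gas phase. Alongside it stands a 7.3 kcal/mol reaction energy in electronic energy between the separate, relaxed molecules of the two sides at PBE0-D3(BJ)/def2-SVP//B3LYP-D3(BJ)/def2-SVP in the gas phase. Set against B3LYP-D3(BJ)/def2-SVP, PBE0-D3(BJ)/def2-SVP//B3LYP-D3(BJ)/def2-SVP moves the barrier, counted from the reactant at its lowest located minimum, by 0.9 kcal/mol, which counts as about the same, both in electronic energy in the gas phase.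

Two levels remain, and both use a second basis set. What do they make of this saddle point? Take M06-2X/def2-TZVP next. Computed there, the step has a barrier of 48.9 kcal/mol in electronic energy above the reactant at its lowest located minimum at M06-2X/def2-TZVP//B3LYP-D3(BJ)/def2-SVP in the gas phase. The two sides differ by a 4.0 kcal/mol reaction energy in electronic energy between the separate, relaxed molecules of the two sides at M06-2X/def2-TZVP//B3LYP-D3(BJ)/def2-SVP in the gas phase. Set against B3LYP-D3(BJ)/def2-SVP, M06-2X/def2-TZVP//B3LYP-D3(BJ)/def2-SVP raises the barrier, counted from the reactant at its lowest located minimum, by 3.1 kcal/mol, both in electronic energy in the gas phase.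

One level is left on that second basis set. The step comes out with a barrier of 49.4 kcal/mol in electronic energy above the reactant at its lowest located minimum at ωB97X-D/def2-TZVP//B3LYP-D3(BJ)/def2-SVP in the gas phase. The two sides come with a 6.3 kcal/mol reaction energy in electronic energy between the separate, relaxed molecules of the two sides at ωB97X-D/def2-TZVP//B3LYP-D3(BJ)/def2-SVP in the gas phase. Set against B3LYP-D3(BJ)/def2-SVP, ωB97X-D/def2-TZVP//B3LYP-D3(BJ)/def2-SVP raises the barrier, counted from the reactant at its lowest located minimum, by 3.6 kcal/mol, both in electronic energy in the gas phase.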